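The bonds to be made and broken in `O=[N+]([O-])c1ccc(-[n:3]2[n:1][n:6][c:8](-c3ccccc3)[n:2]2)cc1>>O=[N+]([O-])c1ccc([N-:3][N+:2]#[C:8]c2ccccc2)cc1.[N:1]#[N:6]` are few to name: C8-N6 breaks, N3-N1 breaks, and no new bond forms between atoms that were apart. The drawn ring shows what that means. It is a tetrazole, a five-membered ring of four nitrogens and one carbon, and going round it one meets N3, N1, N6, C8 and N2, which closes back onto N3. N3 carries the phenyl ring with the nitro group para to it, and C8 carries the plain phenyl ring. N1 and N6 are neighbours that bear no substituent, and each of them has one link to the rest of the ring: N1 to N3, N6 to C8. Cutting these two links therefore lifts the pair out whole, and it leaves as dinitrogen, `[N:1]#[N:6]`, drawn with a triple bond between N1 and N6. What stays behind is an open chain of three atoms, C8, N2 and N3, with an aryl group at each end: `O=[N+]([O-])c1ccc([N-:3][N+:2]#[C:8]c2ccccc2)cc1`. This is a nitrile imine as drawn. N2 bears a formal positive charge and a triple bond to C8, while N3 bears a formal negative charge and keeps its single bond to N2. No hydrogen moves, and the nitro group and both aryl rings are drawn alike on the two sides of the arrow. One molecule thus gives two, in a single step with one saddle point. How high does that saddle point lie?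

Energies are electronic, at B3LYP-D3(BJ)/def2-SVP; the barrier is counted from the minimum at the reactant end of the path; each number in a solvent rests on single points at the gas-phase geometries and is set against the gas phase; 0.5 kcal/mol or less counts as about the same. For this loss of dinitrogen from the ring, the calculation finds a barrier of 35.7 kcal/mol in the gas phase. The conductor-like model raises the barrier by 0.7 kcal/mol in acetonitrile and raises it by 0.4 kcal/mol in toluene: the second counts as about the same as in the gas phase. SMD raises the barrier by 1.9 kcal/mol in acetonitrile and raises it by 1.3 kcal/mol in toluene. The two continuum models part most for acetonitrile: SMD gives a barrier 1.2 kcal/mol higher than the conductor-like model. By charge is meant the IAO charge. The labelled atoms are the ring atoms as drawn, N3, N1, N6, C8 and N2: C8-N6 and N3-N1 break at them, and C8-N2 and N1-N6 are the bonds drawn triple in the products. Signs aside, the labelled atoms bear 0.51 e less charge at the transition state than at the reactant end of the path. Of every 100 steps computed alike whose labelled atoms bear over 0.10 e less charge, signs aside, at the transition state, acetonitrile in the conductor-like model lowers the barrier in 31, leaves it about the same in 35 and raises it in 34: this step is one of the 34 with the higher barrier; in SMD acetonitrile raises this step's barrier.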